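The ring of atoms in which the bonds change belongs to the step `CC(N[CH:9]([OH:1])[CH2:8]C)[C:2](O)=[O:7]>>CC(N[CH:9]=[O:1])[C:2](O)([OH:7])[CH2:8]C`; at the saddle point this ring holds six atoms: C8, C9, O1, H1, O7 and C2. Sorted by what happens to the bonds, this step stands with steps that start from one molecule, from two public data sets, recomputed at one level, in which likewise a carbon-carbon bond forms, a hydrogen-oxygen bond forms, a carbon-carbon bond breaks, a hydrogen-oxygen bond breaks, a carbon-oxygen single bond becomes a double bond and a carbon-oxygen double bond becomes a single bond. The sorting looks at the changing bonds and at which of them share an atom, at nothing beyond in the molecule; the members hold up to 10 non-hydrogen atoms. The reactant is an open-chain molecule with a hemiaminal carbon at one end of the reacting section and a carboxylic acid group at the other. C9 is the hemiaminal carbon: it bears a hydrogen, the hydroxyl group O1-H1, the nitrogen and an ethyl group attached through its methylene carbon C8. C2 is the acid carbon: it bears the carbonyl oxygen O7 and a hydroxyl oxygen, and it is attached to a carbon that carries a methyl group and the same nitrogen. C9 and C2 are linked through that nitrogen and that methyl-bearing carbon, with no direct bond between them. Both structures are drawn neutral. Two bonds form and two break. C9-C8 breaks, which detaches the ethyl group from C9, and C8-C2 forms, which attaches it to the acid carbon. O1-H1 breaks and O7-H1 forms, which gives the hydroxyl hydrogen of C9 to the carbonyl oxygen of the acid. In the same step, C9-O1 rises to a double bond and C2-O7 drops to a single bond. New in the product are a formyl group on the nitrogen, in which C9 bears a hydrogen and the doubly bonded O1, and a carbon C2 that bears two hydroxyl groups and the ethyl group. In this class one molecule passes through the saddle point; level, geometries and harmonic frequencies: B3LYP-D3(BJ)/def2-SVP, gas phase; both barriers count from the minimum at the reactant end of the path. Zero-point energy is what a molecule's vibrations keep at absolute zero; a barrier takes in its change from starting point to saddle point. A correction of -3.8 kcal/mol leads from this step's barrier of 72.0 kcal/mol in electronic energy to 68.2 kcal/mol with zero-point energy. Counted over 162 of the class's steps, the correction has a median of -3.3 kcal/mol; the middle four fifths reach from -4.6 kcal/mol to -2.2 kcal/mol; the step told here lies inside that range. For a further step of the class: its electronic barrier less 3.3 kcal/mol, margin 1.3 kcal/mol: enough in at least four of five counted steps. Tried on this step: 72.0 kcal/mol with 3.3 kcal/mol taken off comes to 68.7 kcal/mol; the calculation gives 68.2 kcal/mol: 0.5 kcal/mol off, inside the margin.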